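What has to be known at the outset is what is drawn: `N#C[C:2]1=[C:9]([N+](=O)[O-])[C@@H:4]2O[C@H:6]1[CH:8]=[CH:5]2>>N#C[C:2]#[C:9][N+](=O)[O-].o1[cH:4][cH:5][cH:8][cH:6]1`. The forecaster thought at once of an adduct: a furan added across a triple bond. As drawn, from left to right, this step is a retro-Diels-Alder loss of an alkyne from a 7-oxanorbornadiene to a furan.

The drawing can be read without any calculation. C2 bears the cyano group and C9 bears the nitro group, and these two carbons share a double bond. C4 and C6 are joined by the bridging oxygen, and C5 and C8 share the second double bond of the bicycle. C4-C9 and C6-C2 are the two bonds that break. The right-hand side holds the alkyne and furan.

How high should the climb be? The forecaster reasoned that the forward addition of this alkyne to furan would be fast and would release energy. It reasoned that the reverse step must pay that energy back. It judged that adducts of this type should fragment on moderate heating. It concluded that the barrier should have a height to suit that heating.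

Which of the two bonds should stretch more? The forecaster reasoned that the nitro group was the stronger acceptor. It argued that the end of the diene would bond to C2 in the forward direction. It inferred that C6-C2 would survive longest and would be the shorter bond at the transition state, while C4-C9 would be the more extended.

How would the transition state look as a whole? The forecaster pictured both bonds stretched, with the furan ring still pyramidalized at C4 and C6 and the alkyne still bent. It concluded that the transition state would be central.

Any height needs its terms stated: the level is ωB97M-V/def2-TZVP//B3LYP-D3(BJ)/def2-SVP in the gas phase, the energies are given in electronic energy and a barrier is counted from the reactant at its lowest located minimum, unless something else is named. What does the step cost from end to end? The calculation arrives at a reaction energy of 34.6 kcal/mol between the separate, relaxed molecules of the two sides, in electronic energy at ωB97M-V/def2-TZVP//B3LYP-D3(BJ)/def2-SVP in the gas phase. Does a surrounding medium shift the climb? The barrier, counted from the reactant at its lowest located minimum, moves by 0.2 kcal/mol on the way from the gas phase into the SMD (solvation model based on density) continuum model of acetonitrile, at B3LYP-D3(BJ)/def2-SVP, in electronic energy: the two values count as about the same. Does the saddle point lie at one height under every functional? On the geometries optimised at B3LYP-D3(BJ)/def2-SVP, the saddle point's and those of the minima on both sides, the barrier in electronic energy above the reactant at its lowest located minimum in the gas phase comes to 31.0 kcal/mol at B3LYP-D3(BJ)/def2-SVP, 30.8 kcal/mol at B3LYP-D3(BJ)/def2-TZVP, 38.1 kcal/mol at PBE0-D3(BJ)/def2-TZVP, 40.2 kcal/mol at ωB97X-D/def2-TZVP and 42.5 kcal/mol at ωB97M-V/def2-TZVP. The blind forecast of 27.0 kcal/mol for the barrier in electronic energy above the reactant at its lowest located minimum at ωB97M-V/def2-TZVP//B3LYP-D3(BJ)/def2-SVP in the gas phase turned out 15.5 kcal/mol too low.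

Is the stationary point a genuine saddle point? It has a single imaginary frequency of 277i cm-1, and the path has a single stage. What moves in that mode? Of the stretching of the two breaking bonds in the imaginary mode, C4-C9 makes up 95%.

Where do the atoms stand at that point? Start with the bond to the carbon that bears the nitro group. The optimised structures have C4-C9 measuring 1.54 Å at the reactant end of the path and C4-C9 measuring 1.91 Å at the transition state. The forecast of 2.30 Å for C4-C9 turned out 0.39 Å too long.

The bond to the carbon that bears the cyano group has to be checked on its own. Here the geometry shows C6-C2 measuring 1.57 Å at the reactant end of the path and C6-C2 measuring 2.89 Å at the transition state. For this second bond, the forecast of 2.15 Å for C6-C2 turned out 0.74 Å too short.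

A distance leaves open how much bonding remains, and that takes a different measure. Bond orders are Wiberg bond orders in the IAO basis and charges are IAO charges, at B3LYP-D3(BJ)/def2-SVP. The saddle point carries a C4-C9 bond order of 0.47 at the transition state and a C6-C2 bond order of 0.12. What of the bonds that remain in the fragments? Between the two alkyne carbons stands a C2-C9 bond order of 2.21. Around the furan carbons come a C4-C5 bond order of 1.27, a C8-C6 bond order of 1.45 and a C5-C8 bond order of 1.44.

How far has each breaking bond come? C4-C9 has made 52% of its change in bond order, and C6-C2 has made 88% of its change in bond order. The two breaking bonds have made 70% of their change in bond order on average, with a synchronicity of 0.74 at the transition state. On the look of the saddle point, the blind forecast that the transition state would be central does not hold: this is a late transition state.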